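Start with the bonds that form and break, and with the step that holds them: `[CoH:5]<-1(<-[C-]#[O+])(<-[C-]#[O+])(<-[CH:2](OC(CC2C(=O)c3ccccc3C(=O)C=2O)=O)=[CH2:3]1)<-[C-:1]#[O+]>>[Co:5](<-[C-]#[O+])([C@H:2](OC(CC1=C(O)C(=O)c2c(C1=O)cccc2)=O)[CH3:3])(<-[C-:1]#[O+])<-[C-]#[O+]`. C3-H5 forms while Co5-H5 and Co5-C3 turn into an agostic contact. The drawing shows an insertion of an alkene into a cobalt-hydrogen bond that gives the branched alkyl. What sits on the metal? In the starting complex Co5 bears three carbon monoxide ligands. Co5 also holds H5 and the alkene C2-C3, and C2 carries the oxygen of an ester whose far end is a hydroxynaphthoquinone. In the drawn end, C2 is bonded to Co5, to that oxygen and to C3, which has become a methyl carbon. Structures and energies stem from a neural network potential, OrbMol v2; OrbMol v2 imitates ωB97M-V/def2-TZVPD, and a small network trained at this level on like steps corrected energies and geometries alike. How does the alkene sit at the outset? The alkene starts lined up with the bond from Co5 to H5. Which ligand carbon do you follow? On Co5, C1 starts opposite H5, and at the end it stands beside H5.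

Now for what the drawing leaves open. Which spin state does the complex take? All three points were calculated as singlets. What does the end of the step hold that the lines leave out? At the end H5 and C3 are held by Co5 in an agostic contact, which the drawing omits. What about other arrangements on the metal? Forms with the ligands rearranged were not computed. And the rest of the molecule? No other reactive group of the molecule was examined. Where does this step belong? This is a single step of the cycle, from a complex treated as formed.

Now follow the moving hydrogen through the three points. At the top of the barrier C3-H5 is 1.66 Å, in the final form 1.15 Å. At the top of the barrier Co5-H5 is 1.49 Å; it is 1.48 Å in the starting form and 1.79 Å in the final form. What does the metal do with C3 meanwhile? Co5-C3 passes from 2.22 Å through 2.12 Å at the top of the barrier to 2.23 Å. Turn to the other alkene carbon. At the top of the barrier Co5-C2 is 2.06 Å, in the final form 1.93 Å. C2-C3 comes to 1.39 Å at the top of the barrier, against 1.35 Å in the starting form and 1.50 Å in the final form. How does the core look at the top? The angle C2-Co5-H5 is 89° at the top of the barrier, and the angle Co5-H5-C3 measures 84° at the top of the barrier.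

What about the energies? The measure is gas-phase electronic energy, from the starting form. You cross a barrier that comes to 3.2 kcal/mol. The path started from a single starting conformer. Where do you land? The step ends 7.7 kcal/mol below its start. The electronic energies contain no zero-point energy, while a hydrogen moves in this step. Which carbon ends on cobalt was set by the drawing and not found by the calculation.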